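What sits on the reacting atoms, as drawn? The step is `C[C:4](C)=[O+:8][CH2:6][CH2:5][C:3](C(F)(F)F)=[CH2:2]>>C[C:4](C)([CH2:2][C:3](C(F)(F)F)=[CH2:5])[O+:8]=[CH2:6]`. On the left, C4 carries two methyl groups and is double-bonded to the positively charged O8. C6 and C5 are the two methylene carbons of the chain between O8 and C3. C3 carries the trifluoromethyl group and is double-bonded to the methylene end C2. On the right, C4 holds both methyl groups, O8 and C2, and O8 is double-bonded to the bare methylene C6.

As drawn, from left to right, this step is a gas-phase 2-oxonia-Cope rearrangement of an isolated homoallyl oxocarbenium ion.

Which bonds have to change? C4-C2 forms and C6-C5 breaks. In the drawing, C4-O8 drops to a single bond and O8-C6 rises to a double bond. C3-C2 likewise drops to a single bond, and C5-C3 rises to a double bond.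

What could be said from the structures alone? One would expect the step to be uphill. The forecaster reasoned that the charge would move from a carbon with two methyl groups to a bare methylene, and that this loss should be the main cost. The alkene should count for little, since both sides would carry the same kind of alkene. The new quaternary centre at C4 was expected to add some further cost. For the barrier, the forecaster pictured C4 attacking C2 as an electrophile with C6-C5 loosening. The trifluoromethyl group should make C2 a poor nucleophile and should raise the barrier. The boat arrangement would add further cost.

Every height needs a stated zero. Barriers are counted from the reactant at its lowest located minimum; unless something else is named they are given in electronic energy, in the gas phase, at ωB97M-V/def2-TZVP//B3LYP-D3(BJ)/def2-SVP. The transition state computed for this step is a boat.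

How high, then, is the saddle point? The calculation gives a barrier of 31.8 kcal/mol in electronic energy above the reactant at its lowest located minimum at ωB97M-V/def2-TZVP//B3LYP-D3(BJ)/def2-SVP in the gas phase. The blind forecast of 24.0 kcal/mol for the barrier in electronic energy above the reactant at its lowest located minimum at ωB97M-V/def2-TZVP//B3LYP-D3(BJ)/def2-SVP in the gas phase lies 7.8 kcal/mol under the calculated value.

Is that bare figure the one to trust? Vibrations have to enter next. Adding zero-point energy brings a barrier of 32.2 kcal/mol in electronic energy with zero-point energy above the reactant at its lowest located minimum at ωB97M-V/def2-TZVP//B3LYP-D3(BJ)/def2-SVP in the gas phase. Enthalpy comes next, with a barrier of 31.2 kcal/mol in enthalpy above the reactant at its lowest located minimum at ωB97M-V/def2-TZVP//B3LYP-D3(BJ)/def2-SVP in the gas phase. Free energy then supplies a barrier of 33.4 kcal/mol in free energy (harmonic, 1 atm) above the reactant at its lowest located minimum at ωB97M-V/def2-TZVP//B3LYP-D3(BJ)/def2-SVP in the gas phase. How large is that shift when counted at the level of the geometries? Going from electronic energy to free energy (harmonic, 1 atm) at B3LYP-D3(BJ)/def2-SVP in the gas phase raises the barrier, counted from the reactant at its lowest located minimum, by 1.6 kcal/mol.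

Does the choice of standard state matter? The other standard state brings a barrier of 33.4 kcal/mol in free energy (harmonic, 1 M) above the reactant at its lowest located minimum at ωB97M-V/def2-TZVP//B3LYP-D3(BJ)/def2-SVP in the gas phase.

One question remains: how are the softest vibrations treated? The treatment of low modes after Grimme gives each vibration an entropy between that of a harmonic oscillator and that of a free rotor, closer to the rotor the softer the vibration, while zero-point energy and enthalpy stay harmonic. That treatment yields a barrier of 33.3 kcal/mol in free energy (low modes after Grimme, 1 atm) above the reactant at its lowest located minimum at ωB97M-V/def2-TZVP//B3LYP-D3(BJ)/def2-SVP in the gas phase. Its counterpart at the other standard state is a barrier of 33.3 kcal/mol in free energy (low modes after Grimme, 1 M) above the reactant at its lowest located minimum at ωB97M-V/def2-TZVP//B3LYP-D3(BJ)/def2-SVP in the gas phase.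

Where does the step lead? The calculation finds a reaction energy of 15.0 kcal/mol in electronic energy between the minima at the two ends of the path at ωB97M-V/def2-TZVP//B3LYP-D3(BJ)/def2-SVP in the gas phase. The geometry level has a reaction energy of 15.1 kcal/mol in electronic energy between the minima at the two ends of the path at B3LYP-D3(BJ)/def2-SVP in the gas phase. The step also carries a reaction energy of 19.1 kcal/mol in electronic energy between the separate, relaxed molecules of the two sides at ωB97M-V/def2-TZVP//B3LYP-D3(BJ)/def2-SVP in the gas phase. The blind forecast of 13.0 kcal/mol for the reaction energy in electronic energy between the separate, relaxed molecules of the two sides at ωB97M-V/def2-TZVP//B3LYP-D3(BJ)/def2-SVP in the gas phase lies 6.1 kcal/mol under the calculated value.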